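Question: for the step `Fc1cc(F)cc(C[N+:9]([B-:4](F)(F)[CH2:6][CH:1]=[CH2:3])=[CH2:2])c1>>Fc1cc(F)cc(C[N:9]([B:4](F)F)[CH2:2][CH2:3][CH:1]=[CH2:6])c1`, which bonds change between which atoms, and what barrier does the calculation give for it?

The bond to be made is C3-C2, and the bond to be broken is C6-B4. The step drawn here, read from left to right, is a transfer of the allyl group from boron to the imine carbon within the adduct of an allylborane with an imine, over a ring of six, giving an aminoborane.

The reactant is a neutral molecule that carries two formal charges: N9 is positive and B4 is negative, and a single bond joins them. B4 bears two fluorine atoms, N9 and the methylene carbon C6. C6 is bonded to C1, which bears one hydrogen and is double-bonded to the terminal methylene carbon C3. N9 is double-bonded to the methylene carbon C2, and it also bears a benzyl group whose benzene ring has a fluorine atom at each of its two meta positions.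

The allyl group is bound to boron through C6, while the carbon that bonds to C2 is C3, at the other end of the allyl chain. C3-C1 drops to a single bond, C1-C6 rises to a double bond, and N9-C2 drops to a single bond. The product has a new butenyl chain on N9, in which C2 and C3 are adjacent methylene carbons and C6 is the terminal methylene carbon of the double bond. B4 now bears two fluorine atoms and N9, and the formal charges are gone.

Gas phase, electronic energies, barriers from the reactant at its lowest located minimum; the geometries come from B3LYP-D3(BJ)/def2-SVP. The path computed for this step runs through the boat saddle point. Between B3LYP/def2-SVP and B3LYP-D3(BJ)/def2-SVP this step's barrier moves by -1.6 kcal/mol: from 13.0 kcal/mol to 11.4 kcal/mol. Computed alike, 192 steps of its class show a median move of -1.5 kcal/mol; between -2.7 kcal/mol and -0.6 kcal/mol fall eight of ten moves: this step lies inside that span. For a next step computed alike, put the B3LYP-D3(BJ)/def2-SVP barrier at the B3LYP/def2-SVP barrier plus the class's median, allowance 1.2 kcal/mol: eight of ten or more of the counted steps lay inside. This step's own barriers, 13.0 kcal/mol at B3LYP/def2-SVP and 11.4 kcal/mol at B3LYP-D3(BJ)/def2-SVP, differ by 1.6 kcal/mol; once the median is added the distance is 0.1 kcal/mol (the sum: 11.5 kcal/mol): within the allowance. The 192 steps counted include this step.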